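`O=C(C(F)(F)F)[C:4]1=[CH:5][C@H:8]2[CH:11]=[CH:2][C@@H:3]1[CH2:10][CH2:7]2`

In this case the substituent pattern is the first thing to read. A trifluoroacetyl group sits on C4, and C4 is joined by a double bond to C5 and by a single bond to the bridgehead C3. The other bridgehead, C8, carries a hydrogen and no other substituent; its ring neighbours are C5 and C11. C3 likewise carries a hydrogen, and its second ring neighbour is C2. A second double bond joins C11 and C2, so the ring running through C4, C5, C8, C11, C2 and C3 holds both double bonds of the reactant. Across this ring lies a bridge of two methylene carbons, C10 and C7, tied to C3 through C10 and to C8 through C7. The acyl group therefore stands directly beside one bridgehead and one atom further from the other.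

The step as drawn is `O=C(C(F)(F)F)[C:4]1=[CH:5][C@H:8]2[CH:11]=[CH:2][C@@H:3]1[CH2:10][CH2:7]2>>O=C(C(F)(F)F)[c:4]1[cH:5][cH:8][cH:11][cH:2][cH:3]1.[CH2:10]=[CH2:7]`. As drawn, from left to right, this step is a retro-Diels-Alder loss of an alkene from a bicyclooctadiene to an arene. Two bonds break, C8-C7 and C3-C10, and these are the two links that hold the bridge on the ring. C10-C7 rises to a double bond in the departing alkene. Progress along the path is read from the bonds themselves, and by bond order is meant the Wiberg bond order in the IAO basis, by charge the IAO charge.

From the structures alone, one would expect the two bridge bonds to part unequally. The forecaster reasoned, mistakenly, that charge or unpaired character developing at C3 could spread through the C4-C5 double bond and on into the carbonyl group; in fact it can reach C5 but not the carbonyl, which sits on the middle carbon of that allyl unit. The forecaster thought, also mistakenly, that C8 would have only the unsubstituted C11-C2 double bond for the same purpose; in fact C8 also adjoins the C4-C5 double bond, through which its charge or unpaired character can reach the carbonyl group. From those mistaken premises it concluded that C3-C10 should change before C8-C7. The forecaster judged this imbalance too moderate to create a diradical intermediate. A single stage through one transition state was therefore expected, with no plateau and no hidden intermediate. The forecaster pictured that transition state as central, with both bridge bonds stretched and the two fragments still short of separation. For the height of the barrier, the forecaster reasoned that the cost would come from cleaving two carbon-carbon single bonds at once. It thought that the developing arene ring and the conjugating acyl group would repay part of that cost.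

The energies enter at this point, and the level is B3LYP-D3(BJ)/def2-SVP in the gas phase and the energies are given in electronic energy, unless something else is named; a barrier is counted from the minimum at the reactant end of the path. The two bridge bonds are what to watch along the path, each with its length and its bond order. 5% into the stretch of the path in which the bonds change, the electronic energy at B3LYP-D3(BJ)/def2-SVP in the gas phase stands at 7.8 kcal/mol above the minimum at the reactant end of the path; C8-C7 is 1.77 Å long (bond order 0.85), C3-C10 is 1.67 Å long (0.90).

Where on this path does the saddle point lie? The transition state comes at 45% of the stretch of the path in which the bonds change. How high is the climb to it? The calculation arrives at a barrier of 29.0 kcal/mol in electronic energy above the minimum at the reactant end of the path at B3LYP-D3(BJ)/def2-SVP in the gas phase. Beside it stands a barrier of 35.4 kcal/mol in electronic energy above the minimum at the reactant end of the path at ωB97M-V/def2-TZVP//B3LYP-D3(BJ)/def2-SVP in the gas phase. On the height of the climb, the blind forecast of 38.0 kcal/mol for the barrier in electronic energy above the minimum at the reactant end of the path at B3LYP-D3(BJ)/def2-SVP in the gas phase was 9.0 kcal/mol too high. The blind forecast that the transition state would be central holds: judged by how far the bond changes have come, the transition state is central.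

What remains is the comparison of the two bridge bonds, each taken at the moment it has gone through the middle of its own change. C8-C7 reaches half of its change at 42% of the stretch of the path in which the bonds change, and C3-C10 reaches half of its change at 46% of that stretch. The matter of sequence comes next: the blind forecast that C3-C10 would change before C8-C7 along the path has the numbers leaning against it: they put C8-C7 ahead, though not by enough on every measure for a firm call. For the overall form of the profile, the forecast that the path would run in one stage holds: the path runs in one stage.

The next place to look is just beyond the saddle point, at the same two bridge bonds and at the energy that goes with them. 49% into the stretch of the path in which the bonds change, the electronic energy at B3LYP-D3(BJ)/def2-SVP in the gas phase stands at 28.7 kcal/mol above the minimum at the reactant end of the path; C8-C7 is 2.21 Å long (bond order 0.37), C3-C10 is 2.11 Å long (0.43). The point at 49% of that stretch is not the path's end: its energy stands 32.6 kcal/mol above the minimum at the product end of the path. The step as a whole comes with a -3.9 kcal/mol reaction energy in electronic energy between the minima at the two ends of the path at B3LYP-D3(BJ)/def2-SVP in the gas phase.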